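Take the reactant end of the path, before any bond has started to change: there are two molecules, and no atom of one is bonded to an atom of the other. The reaction as drawn is `C/[N:7]=[N+:6](\C)[N-:8]C(=O)C(F)(F)F.COC(=O)[CH:9]=[CH2:3]>>COC(=O)[C@@H:9]1[N:7](C)[N:6](C)[N:8](C(=O)C(F)(F)F)[CH2:3]1`. As drawn, from left to right, this step is a 1,3-dipolar cycloaddition of an azimine to an alkene.

The azimine `C/[N:7]=[N+:6](\C)[N-:8]C(=O)C(F)(F)F` is an open chain of three nitrogen atoms, N7, N6 and N8. A double bond joins N7 and N6, and a single bond joins N6 and N8. N6 carries the formal positive charge and N8 the formal negative charge, while N7 is drawn neutral. N7 and N6 each bear one methyl group. N8 bears a trifluoroacetyl group: its carbonyl carbon is bonded directly to N8, and a trifluoromethyl group stands on that carbonyl carbon.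

The alkene `[CH2:3]=[CH:9]C(=O)OC` is the methyl ester of acrylic acid. Its double bond joins C9 and C3. C9 bears one hydrogen and the ester group, whose carbonyl carbon is bonded directly to C9 and whose single-bonded oxygen carries a methyl group. C3 is a methylene end, with two hydrogens and no other substituent.

The reacting atoms are the two ends of the nitrogen chain and the two alkene carbons. N7, the end with the methyl group, meets C9, the carbon with the ester group. N8, the end with the trifluoroacetyl group, meets C3, the methylene end. Two bonds form, N7-C9 and N8-C3. N7-N6 drops to a single bond, and C9-C3 drops to a single bond. No bond breaks, and N6 stays bonded to N7, to N8 and to its methyl group.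

The product `COC(=O)[C@H:9]1[CH2:3][N:8](C(=O)C(F)(F)F)[N:6](C)[N:7]1C` has a saturated ring of five atoms, three nitrogens and two carbons, in the order C9, N7, N6, N8, C3. It is drawn with no formal charge. Each ring nitrogen carries one substituent outside the ring: a methyl group on N7, a methyl group on N6, the trifluoroacetyl group on N8. C9 keeps its hydrogen and its ester group and is drawn as a stereocentre, and C3 keeps its two hydrogens.

The saddle point between these two ends has the endo shape, with the ester carbonyl group s-cis to the C9-C3 double bond. How far have N7-C9 and N8-C3 come there, and where does that place this step among the others of its class?

At B3LYP-D3(BJ)/def2-SVP in the gas phase: electronic energies, counted from the complex of the two partners; a bond's progress is the share made of its change in Wiberg bond order between the path's two ends. 9.1 kcal/mol up to the saddle point, -23.8 kcal/mol from end to end of the path. At the saddle point N7-C9 measures 2.27 Å (bond order 0.30) and N8-C3 measures 1.94 Å (bond order 0.47). 39%: so far, on the mean, the two forming bonds have come at the saddle point; over 45 steps of the class, computed alike, the median is 39%, and the middle eight tenths run from 35% to 41%: this step lies inside that span. Of these steps the half with a reaction energy of -26.9 kcal/mol or under has its saddle points at a median of 38%, the other half at 40%: in this class the bonds have come less far at the saddle points of the more downhill steps; this step is of the less downhill half. Its class beside two others computed alike, in the order of their median reaction energies; each gives that median and the median of how far the bonds have come at the saddle points: a 1,3-dipolar cycloaddition of an azomethine imine to an alkyne, 57 steps: -58.7 kcal/mol, 24%; this step's class, 45 steps: -26.9 kcal/mol, 39%; a [2+2] cycloreversion of a cyclobutanone to a ketene and an alkene, 32 steps: +22.7 kcal/mol, 52%. Eight of ten or more of the steps of this step's class keep within 4 points of its median; allow for as much on a next step of the class; less far the more downhill that next step is.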